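`[Pd+:6]<-1<-2([c:1]3c(OCc4nc(N5CCNCC5)cc(n4C)=O)cccc3)(<-[P:4](C(C)C)(C(C)C)CC[P:3]1(C(C)C)C(C)C)<-[CH2:5]=[CH:2]2C#N`

The aryl ring is bound to Pd6 through C1, and the ring carbon beside C1 carries an ether arm leading to a methylated pyrimidinone with a piperazine on it, while the alkene C2-C5, with a nitrile on C2, is held side-on by the same palladium: `[Pd+:6]<-1<-2([c:1]3c(OCc4nc(N5CCNCC5)cc(n4C)=O)cccc3)(<-[P:4](C(C)C)(C(C)C)CC[P:3]1(C(C)C)C(C)C)<-[CH2:5]=[CH:2]2C#N>>[Pd+:6]<-12(<-[c:1]3([CH2:5][C@@H:2]2C#N)ccccc3OCc2nc(N3CCNCC3)cc(=O)n2C)<-[P:3](C(C)C)(C(C)C)CC[P:4]1(C(C)C)C(C)C`. What happens here is the shift of an aryl carbon from cationic palladium to a bound alkene. The ligands of Pd6 at the start include bis(diisopropylphosphino)ethane. The neural network potential OrbMol v2 gave structures and energies. As drawn, C1-C5 forms, Pd6-C5 breaks and Pd6-C1 loosens. At the finish the chain from C1 runs through the methylene C5 to C2, which keeps its nitrile and sits on Pd6. C1 stays on Pd6 at the end in a looser hold, drawn as an arrow. On Pd6, C1 lies opposite P3 at the start and C2 opposite P4 at the end; forms with the ligands rearranged were not computed. The system is a cation with one charge, treated without a counterion. At the start the alkene already lies near the plane of the other ligands, and the cost of turning it from an upright form is not counted.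

The forecaster saw the structures, the type of step, the method and a remark on the start, and no number. The forecaster judged that little rotation cost remained, and that the barrier would rest mainly on the migration itself. The cationic metal and the nitrile together made the alkene electrophilic, it reasoned, so the aryl on C1 should migrate readily to the unsubstituted terminal carbon C5 while palladium slid onto C2, leaving a stabilised alkyl alpha to the nitrile. It reckoned that P3 weakened the Pd6-C1 bond, and that the isopropyl groups crowded the square plane, destabilised the start and helped contract the angle between C1 and the alkene. The ether arm added crowding but could rotate away, and any weak contact from its oxygen or heterocycle with the cation seemed unlikely to alter the step much, so it settled on a moderate barrier. It judged the step clearly downhill, with a weak alkene pi bond traded for a carbon-carbon sigma bond and C1 partly filling the vacant site as a side-on arene contact, though less downhill than for a fully relaxed chelate. It pictured a saddle in which Pd6, C1, C5 and C2 all took part, with the forming bond still long and the Pd6-C1 bond stretched only a little, since the aryl kept its bonding to the metal as it migrated.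

The calculation gives this path. C1-C5 passes from 2.67 Å through 2.06 Å at the top to 1.52 Å. For C1-C5 at the saddle the forecast came to 2.03 Å, 0.03 Å too short. At the outset Pd6-C1 is 2.07 Å, at the top 2.15 Å. The guess for Pd6-C1 at the saddle point, 2.13 Å, came out 0.02 Å too short. Pd6-C5 is 2.34 Å at the outset, 2.33 Å at the top and 2.71 Å at the finish. At the top Pd6-C2 is 2.15 Å, at the finish 2.08 Å. Pd6-P3 moves from 2.39 Å at the outset to 2.32 Å at the top and to 2.26 Å at the finish, while Pd6-P4 runs from 2.28 Å through 2.32 Å at the top to 2.39 Å. OrbMol v2 was fitted to ωB97M-V/def2-TZVPD, and a small network taught at this level on like steps corrected its electronic energies. At the outset C2-C5 is 1.36 Å, at the top 1.42 Å, at the finish 1.53 Å. Gas-phase electronic energy is meant, counted from the starting minimum. The step requires a climb of 5.2 kcal/mol to the saddle point. A single initial conformer underlies the barrier. The guess for the barrier, 14.0 kcal/mol, came out 8.8 kcal/mol too high. The second minimum sits 19.3 kcal/mol below the first. The guess for end minus start, -16.0 kcal/mol, lay 3.3 kcal/mol too high.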